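Both channels take the same reactant, `[CH3:7][C:6](=O)[O:3][CH:5]=O`, to the same pair of products, `CC=O` and `O=C=O`. The reactant has a bridging oxygen, O3, between two carbonyl carbons: C5 carries the hydrogen H5, and C6 carries the methyl carbon C7. The fork lies in which group changes its carbon, and in which carbon becomes part of the carbon dioxide.

Channel 1 is drawn as `C[C:6](=O)[O:3][CH:5]=O>>C[CH:6]=O.O=[C:5]=[O:3]`. In the reactant H5 is bonded to C5; in the product it is bonded to C6. C6-H5 forms, C5-H5 breaks and C6-O3 breaks, while C5-O3 rises to a double bond, and the carbon dioxide holds C5 and O3.

Channel 2 is drawn as `O=[CH:5][O:3][C:6](=O)[CH3:7]>>O=[CH:5][CH3:7].O=[C:6]=[O:3]`. In the reactant C7 is bonded to C6; in the product it is bonded to C5. C7-C5 forms, C7-C6 breaks and C5-O3 breaks, while C6-O3 rises to a double bond, and the carbon dioxide holds C6 and O3.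

Each channel forms one bond and breaks two, and at each saddle point the reacting atoms form a ring of four atoms: H5, C5, O3 and C6 in channel 1, and C7, C5, O3 and C6 in channel 2. Throughout, bond orders are Wiberg bond orders in the IAO basis and charges are IAO charges, at B3LYP-D3(BJ)/def2-SVP on the data set's geometries. How far has each bond come at each saddle point? How high does each saddle point stand? What charges do the ring atoms carry?

Take channel 1: C6-H5 has made 31% of its change in bond order at the transition state of channel 1, C5-H5 has made 40% of its change in bond order, and C6-O3 has made 69% of its change in bond order. Turning to channel 2: C7-C5 has made 39% of its change in bond order at the transition state of channel 2, C7-C6 has made 57% of its change in bond order, and C5-O3 has made 63% of its change in bond order.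

The energies come next. On these, barriers are counted from the reactant as the data set optimised it on its own; unless something else is named they are given in electronic energy, in the gas phase, at B3LYP-D3/TZVP. The energies are the RGD1 data set's own, at B3LYP-D3/TZVP; the set assigned each saddle point to its reaction with a trained classifier and reports no path followed from any of them at a DFT level; bond orders and charges are ours, at B3LYP-D3(BJ)/def2-SVP on the data set's geometries. On the balance between the two sides, the reaction energy in electronic energy at B3LYP-D3/TZVP in the gas phase (between the molecules of the two sides, each as the data set optimised it on its own) on channel 1, -9.4 kcal/mol, and that on channel 2, -9.4 kcal/mol, are about the same. Each channel has its own barrier: from channel 1 to channel 2 the barrier in electronic energy at B3LYP-D3/TZVP in the gas phase (above the reactant as the data set optimised it on its own) goes up by 21.0 kcal/mol, from 46.9 kcal/mol to 67.9 kcal/mol. No winner is named among these channels: the data set holds further channels from this reactant that are not told here.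

What differs between the two transition states? On their position, the transition state is central in both channels. Which bond has come furthest within channel 1? At the transition state of channel 1, C6-H5 is less advanced than C6-O3, and C6-O3 is further along than C5-H5 at the transition state of channel 1. Within channel 2, the question lies between the carbon-oxygen bond that breaks and the carbon-carbon bond that forms: C5-O3 is further along than C7-C5 at the transition state of channel 2.

Now the ring atoms. On the atom that changes its carbon, channel 1 has a charge of 0.01 e on H5 at the transition state of channel 1, and channel 2 has a charge of -0.56 e on C7 at the transition state of channel 2. On the two carbonyl carbons, channel 1 has a charge of 0.51 e on C5 at the transition state of channel 1 and a charge of 0.46 e on C6, and channel 2 has a charge of 0.60 e on C6 at the transition state of channel 2 and a charge of 0.36 e on C5. O3 stands in both rings: the charge on O3 at the transition state of channel 1, -0.46 e, is more negative than that at the transition state of channel 2, -0.39 e. Does the charge on O3 go along with the barrier here? In this pair the lower barrier in electronic energy at B3LYP-D3/TZVP in the gas phase goes with the more negative charge on O3 at the transition state.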